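`CS[C@]1(C)C[C@H:6]2[N:2]=[N:3][C@@H:7]1[CH:9]=[N:8]2`

Two bonds have to break, C7-N3 and N2-C6, and no new bond between separate atoms forms anywhere in this step. N3-N2, drawn as a double bond in the reactant, ends up as the triple bond of dinitrogen, `N#N`, and that unit leaves the molecule. The rest is a reshuffling of bond orders in what stays behind: C7-C9 rises to a double bond, C6-N8 rises to a double bond, and N8-C9 drops to a single bond.

Now the reactant itself, with labels: `CS[C@]1(C)C[C@H:6]2[N:2]=[N:3][C@@H:7]1[CH:9]=[N:8]2`. It is a bicyclic cage with eight ring atoms and two bridgeheads, C6 and C7. Three bridges of two atoms each run between them. One is N2 and N3, with N2 on C6 and N3 on C7. One is N8 and C9, with N8 on C6 and C9 on C7. The third is a methylene on C6 and a quaternary carbon on C7. Any two of the bridges close a six-membered ring.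

Substituents: the quaternary carbon carries a methylthio group and a methyl group, and it is bonded directly to C7. C6, C7 and C9 each carry one hydrogen, and N8 carries nothing beyond its ring bonds.

The organic product is `CS[C@@]1(C)[CH:7]=[CH:9][N:8]=[CH:6]C1`, a six-membered ring holding one nitrogen. Going round it from the nitrogen: N8, C6, the methylene, the quaternary carbon, C7, C9, and back to N8. The methylthio and methyl groups stay where they were, on the quaternary carbon, which is still bonded to C7 and is still a stereocentre. C6 and C7 are stereocentres in the reactant and lose that status in the product. Each keeps its one hydrogen.

This reaction's class has a card, which rests on 40 reactions of our own computing; each is, as drawn, a retro-Diels-Alder loss of dinitrogen from the bicyclic adduct of an azine and an alkene, and has a path that joins its two ends; all of them start from the adduct of a 1,2,4-triazine and a 1,1-disubstituted alkene. At ωB97M-V/def2-TZVP//B3LYP-D3(BJ)/def2-SVP in the gas phase, all energies are electronic; a barrier counts from the minimum at the reactant end of the path. The card's median barrier is 10.2 kcal/mol, and eight of ten of its barriers lie between 9.3 kcal/mol and 11.2 kcal/mol. Tried on its own members, each left out in turn, the median of the others misses the calculated barrier by 0.7 kcal/mol on the mean; 100% of these estimates lie within two kcal/mol. For this reaction the estimate, the median of the other members, is 10.3 kcal/mol. The calculation gives a barrier of 9.8 kcal/mol. Among the card's barriers this one lies inside the span that holds eight of ten. The estimate missed by 0.5 kcal/mol, too high; that is about as large as the card's mean error of 0.7 kcal/mol. At the saddle point, C7-N3: between 1.80 Å and 1.87 Å in eight of ten of the card's reactions, 1.82 Å by the card's estimate, 1.86 Å in the calculation; N2-C6: between 1.77 Å and 1.84 Å in eight of ten of the card's reactions, 1.82 Å by the card's estimate, 1.77 Å in the calculation. As judged by how far its bonds have changed, the saddle point is early.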